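The hydrogen member: `FC(F)(F)[C:9]1=[C:3](C(F)(F)F)[C@@H:7]2O[C@H:6]1[CH:4]=[CH:1]2>>FC(F)(F)[C:9]#[C:3]C(F)(F)F.o1[cH:7][cH:1][cH:4][cH:6]1`

The 2-furyl member: `FC(F)(F)[C:9]1=[C:3](C(F)(F)F)[C@:7]2(c3ccco3)O[C@H:6]1[CH:4]=[CH:1]2>>FC(F)(F)[C:9]#[C:3]C(F)(F)F.c1coc(-[c:7]2o[cH:6][cH:4][cH:1]2)c1`

As drawn, from left to right, either reaction is a retro-Diels-Alder loss of an alkyne from a 7-oxanorbornadiene to a furan.

One change separates the two reactants: C7 carries a hydrogen atom in the hydrogen member and a 2-furyl group in the 2-furyl member, attached through the furyl carbon next to its oxygen. The rest of the drawing is identical. Each reactant is a bicycle with C7 and C6 as bridgeheads. Three bridges link them: the ring oxygen, the pair C1 and C4, and the pair C3 and C9. C1 and C4 are joined by a double bond, with C1 on C7 and C4 on C6. C3 and C9 are joined by a double bond too, with C3 on C7 and C9 on C6, and each of these two carbons bears a trifluoromethyl group. C6 bears a hydrogen in both members.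

In both members two bonds break, C7-C3 and C6-C9, and no bond forms between atoms that were apart. The C9-C3 double bond of the reactant is a triple bond in the product. C7-C1 rises to a double bond, C4-C6 rises to a double bond, and C1-C4 drops to a single bond. The ring oxygen remains bonded to C7 and C6, so the oxygen, C7, C1, C4 and C6 make up the furan ring. The changed group sits directly on a reacting atom: C7 is one end of C7-C3, one of the two bonds that break.

Both members give the same alkyne, with a trifluoromethyl group on each of C3 and C9. The second product is furan in the hydrogen member. In the 2-furyl member it is a furan that keeps the 2-furyl group on C7, two furan rings joined by one carbon-carbon bond.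

The level B3LYP-D3(BJ)/def2-SVP and the gas phase apply to every barrier here; one set of geometries, from B3LYP-D3(BJ)/def2-SVP, serves both kinds of energy, and the harmonic frequencies come from there too; the two barriers have the same kind of zero: the reactant at its lowest located minimum; at 1.0 kcal/mol or less a gap counts as too close to call; 298.15 K and 1 atm, ideal gas, are the conditions of the free energies.

In electronic energy the calculation gives 32.3 kcal/mol for the hydrogen member and 27.8 kcal/mol for the 2-furyl member; the gap is 4.5 kcal/mol, and the lower barrier is the 2-furyl member's.

The barriers in free energy are 29.6 kcal/mol for the hydrogen member and 24.6 kcal/mol for the 2-furyl member: the 2-furyl member has the lower barrier, by 5.0 kcal/mol.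

The barriers move by -2.7 kcal/mol for the hydrogen member and by -3.2 kcal/mol for the 2-furyl member between electronic energy and free energy; with its sign, as the 2-furyl member's barrier less the hydrogen member's, the gap reads -4.5 kcal/mol and then -5.0 kcal/mol: a move of 0.5 kcal/mol.

Among 202 counted pairs that 157 reactions of the class form, 3.7 kcal/mol is the median size of a barrier's move and 0.2 kcal/mol that of a gap's; eight of ten gaps move by 0.5 kcal/mol or less; the order that is called in electronic energy, in 95 pairs, stands in free energy in 82, is turned round in none and is too close to call in 13; the count takes in this pair too.

When a further pair of the class is taken up, take the gap in electronic energy as the estimate of the gap in free energy, usually to within 0.5 kcal/mol; a barrier by itself moves by 3.7 kcal/mol in the median, at least twice as far as a gap (0.2 kcal/mol); none of these numbers says how accurate the harmonic treatment is.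

With 0.5 kcal/mol, the move of this pair's gap lies within the allowance of 0.5 kcal/mol; the pair's order holds: the 2-furyl member has the lower barrier in electronic energy and in free energy.

How often such an estimate holds was counted on some computed cases of the class; for further cases it may hold less often.

B3LYP-D3(BJ)/def2-SVP puts the electronic barriers too low: on the same geometries ωB97M-V/def2-TZVP gives 37.9 kcal/mol for the hydrogen member and 35.5 kcal/mol for the 2-furyl member.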